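Look at the two structures the way the forecaster did. The forecaster thought at once of a carbamoyl group that should hop from nitrogen to carbon. You can read the frame off the drawing yourself. The reactant is `N[C:5](=O)[NH:4]/[C:6](O)=[CH:2]/O`. In it C5, the carbonyl carbon of the carbamoyl group, is bonded to N4. N4 is bonded to C6, which bears a hydroxyl group. C6 is doubly bonded to C2, which bears a hydroxyl group of its own. The product is `[H]/[N:4]=[C:6](/O)[CH:2](O)[C:5](N)=O`. There C5 is bonded to C2, and the double bond is drawn between N4 and C6. The bond C5-C2 forms and the bond N4-C5 breaks, in the same step. Which atoms take part? N4, C6, C2 and C5, and they form a ring of four atoms at the transition state.

How high did the forecaster set the climb? The forecaster reasoned that a shift of this kind across so small a ring should be orbitally unfavourable. It reasoned that the four-membered arrangement would force poor overlap and would distort the enol part. The forecaster thought some relief could come from the carbonyl of the migrating carbon, which in its view could take up electron density during the transfer. It expected the hydroxyl group on C2 and the amino group on C5 to add polarisation that would steady the four-centre structure in part. The number it settled on was the one it judged typical of forbidden shifts.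

And the geometry? The forecaster pictured the migrating carbon roughly midway between the nitrogen it leaves and the carbon it joins. It expected the forming bond to be the longer of the two partial bonds. The forecaster argued that carbon-carbon bonds should be longer at equal progress, and that the nitrogen would let the acyl carbon go readily. The forecaster judged the two partial bonds to be comparably developed and the reaction to be close to balanced in its bond count, so it expected a central transition state.

Now turn to the optimised structures, geometry first. Where does the bond to nitrogen start? The reactant minimum has an N4-C5 distance of 1.40 Å at the reactant end of the path. At the saddle point you find an N4-C5 distance of 2.02 Å at the transition state. On this bond, the forecast of 1.95 Å for N4-C5 is 0.07 Å shorter than the calculated value and counts as a hit. What about the new bond to carbon? The same structure shows a C5-C2 distance of 2.23 Å. The forecast of 2.05 Å for C5-C2 is 0.18 Å shorter than the calculated value. For reference, the finished bond comes out as a C5-C2 distance of 1.54 Å at the product end of the path.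

You now want the energy, and that needs a convention: unless something else is named, an energy here is an electronic energy at ωB97M-V/def2-TZVP on geometries from B3LYP-D3(BJ)/def2-SVP in the gas phase, and a barrier is counted from the minimum at the reactant end of the path. How high is the climb? The calculation finds a barrier of 72.2 kcal/mol in electronic energy above the minimum at the reactant end of the path at ωB97M-V/def2-TZVP//B3LYP-D3(BJ)/def2-SVP in the gas phase. As to that height, the blind forecast of 45.0 kcal/mol for the barrier in electronic energy above the minimum at the reactant end of the path at ωB97M-V/def2-TZVP//B3LYP-D3(BJ)/def2-SVP in the gas phase lies 27.2 kcal/mol under the calculated value.

The remaining question is how far the bonds have come at the top. One more convention is needed here: charges are IAO charges and bond orders are Wiberg bond orders in the IAO basis, at B3LYP-D3(BJ)/def2-SVP. The saddle point has N4-C5 with a bond order of 0.32 at the transition state and C5-C2 with a bond order of 0.24. Set against the whole change of each bond, N4-C5 stands at 70% of its change in bond order, while C5-C2 stands at 25% of its change in bond order. The two forming and breaking bonds have made 48% of their change in bond order on average. Where does that place the saddle point on the path? The blind forecast that the transition state would be central holds: the transition state is central.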